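A furan ring and a chlorine atom sit on the two reacting carbons of `c1coc([CH2:9][C:5][Cl:3])c1>>c1coc(/[CH:9]=[CH:5]\[Cl:3])c1`. The step drawn here, read from left to right, is a 1,2-shift of hydrogen in a singlet carbene. The reactant, `[Cl:3][C:5][CH2:9]c1ccco1`, is a carbene: C5, the carbene carbon, bears the chlorine atom Cl3. Its neighbour C9 is a methylene carbon, attached to the five-membered ring at the ring carbon next to the oxygen. The hydrogen H9 is one of the two hydrogens on C9. The product, `[Cl:3]/[CH:5]=[CH:9]\c1ccco1`, is an alkene with a chlorine atom at one end of its double bond and the furan ring at the other. Only one bond to hydrogen is new on the product side: H9-C5 forms. The bond it replaces is gone: H9-C9 breaks. C9-C5 rises to a double bond. C9 now carries one hydrogen, and C5 carries the former H9 and Cl3. As drawn, Cl3 and the furan ring stand cis across that double bond. The class is one in which one molecule becomes another; everything here is at B3LYP-D3(BJ)/def2-SVP in the gas phase, the geometries and harmonic frequencies too; both reaction energies are differences between the reactant and the product, each at its lowest located minimum, product side less reactant side. In electronic energy the reaction energy is -67.2 kcal/mol, with zero-point energy -65.3 kcal/mol: this step's correction comes to +1.9 kcal/mol. Every vibration keeps some energy even at absolute zero, its zero-point energy; the number of molecules stays the same, so no free motion is traded for vibration: the correction comes from vibrations that have grown stiffer or softer. For the 14,077 computed steps of whatever class in which one molecule becomes another, the largest with 26 non-hydrogen atoms, the corrections centre on a median of 0.0 kcal/mol, with four in five between -0.9 kcal/mol and +1.8 kcal/mol; for a step whose class is not counted, that gives: the electronic reaction energy as it stands, margin 1.8 kcal/mol. Within the class, over 117 counted steps, the correction has its median at +1.6 kcal/mol; +0.8 kcal/mol to +2.0 kcal/mol holds four of five; the step told here stands inside that range. With the class known, add 1.6 kcal/mol to a further step's electronic reaction energy to get the one with zero-point energy, with a margin of 0.8 kcal/mol, that range's farthest reach from its median; the two margins come from how far the corrections scatter; the error of the level itself is in neither. Here the rule by the count of molecules leaves -67.2 kcal/mol as it stands, and the calculation gives -65.3 kcal/mol: a gap of 1.9 kcal/mol, outside that rule's margin of 1.8 kcal/mol. The class's rule yields -67.2 kcal/mol plus 1.6 kcal/mol, that is -65.6 kcal/mol, and leaves 0.3 kcal/mol to the computed -65.3 kcal/mol: inside the class's margin of 0.8 kcal/mol; on this step the class's rule is the closer of the two.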